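Start with what the drawing itself allows. In `C/[N:5]=[C:3](\C)[O:9][c:8]1ccccc1>>C[N:5]([C:3](C)=[O:9])[c:8]1ccccc1`, N5 carries a methyl group, C3 carries a methyl group too, and O9 joins C3 to the ring carbon C8. Which bonds must change? C8-N5 forms and C8-O9 breaks, O9-C3 rises to a double bond and C3-N5 drops to a single bond. The ring moves from oxygen to nitrogen. Now the one change: `C/[N:5]=[C:3](\C)[O:9][c:8]1ccc(C(F)F)cc1` is the same molecule with a difluoromethyl group in place of the hydrogen on the ring carbon para to C8. That group stands on no atom that gains or loses a bond, and on no neighbour of one.

What does a group placed there do to the reaction? From the structures alone, the forecaster reasoned that the lone pair of N5 would attack C8 in a nucleophilic aromatic substitution. It expected negative charge to spread into the ring at the transition state, with a share at the para position. The forecaster argued that the two fluorines would withdraw electrons by induction from that position and stabilize the transition state. The neutral aryl ether of the reactant should gain only a small stabilization from the same group. The forecaster concluded that the difluoromethyl member would have the lower barrier, and it guessed a figure for the gap.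

The level is ωB97M-V/def2-TZVP//B3LYP-D3(BJ)/def2-SVP in the gas phase and the energies are given in electronic energy, unless something else is named; a barrier is counted from the reactant at its lowest located minimum. The blind forecast that the difluoromethyl member would have the lower barrier holds: the barrier in electronic energy above the reactant at its lowest located minimum at ωB97M-V/def2-TZVP//B3LYP-D3(BJ)/def2-SVP in the gas phase for the difluoromethyl member, 38.6 kcal/mol, is lower than that for the hydrogen member, 41.1 kcal/mol. On the size of that gap, the blind forecast of 2.0 kcal/mol for the gap by which the difluoromethyl member would lie below the other, both barriers taken in electronic energy above the reactant at its lowest located minimum at ωB97M-V/def2-TZVP//B3LYP-D3(BJ)/def2-SVP in the gas phase, came out 0.5 kcal/mol too small, which counts as a hit. In the calculation, the barrier in electronic energy above the reactant at its lowest located minimum at ωB97M-V/def2-TZVP//B3LYP-D3(BJ)/def2-SVP in the gas phase of the difluoromethyl member lies 2.5 kcal/mol below that of the hydrogen member.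

What has to be known next is the structure at each saddle point. How long is C8-N5, the bond that forms? The optimised structures have C8-N5 measuring 1.83 Å at the transition state of the hydrogen member and C8-N5 measuring 1.80 Å at the transition state of the difluoromethyl member. What about C8-O9, the bond that breaks? C8-O9 at the transition state of the difluoromethyl member, 1.67 Å, is shorter than that bond at the transition state of the hydrogen member, 1.71 Å.

A length needs a measure of change beside it. How far has each bond come? Bond orders are Wiberg bond orders in the IAO basis, at B3LYP-D3(BJ)/def2-SVP. The two members are about the same in the share of its change in bond order that C8-N5 has made and the share of its change in bond order that C8-O9 has made, all at the transition state. Where on the path between reactant and product does the saddle point stand? The transition state is central in both members.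

And where does each step end, once the ring sits on N5? The reaction energy in electronic energy between the separate, relaxed molecules of the two sides at ωB97M-V/def2-TZVP//B3LYP-D3(BJ)/def2-SVP in the gas phase for the hydrogen member, -20.1 kcal/mol, and that for the difluoromethyl member, -19.2 kcal/mol, are about the same.

How far does the effect on the barrier hang on the level of the energies? The barrier in electronic energy above the reactant at its lowest located minimum at B3LYP-D3(BJ)/def2-SVP in the gas phase for the difluoromethyl member, 38.7 kcal/mol, is lower than that for the hydrogen member, 40.8 kcal/mol.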